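`CC(C)(C)O[C@H:3]1[CH:6]=[CH:9][CH2:5][S:1]1(=O)=O`

C3 carries the tert-butoxy group through its oxygen, keeps one hydrogen, and is bonded straight to S1, the sulfone sulfur with its two oxo oxygens. On the other side of S1 stands C5, a methylene with no substituent. C6 and C9 are the two alkene carbons between them, one hydrogen each, with C6 next to C3 and C9 next to C5. Counting round gives a five-membered ring: S1, C3, C6, C9, C5. C3 is the one stereocentre. The reaction as drawn is `CC(C)(C)O[C@H:3]1[CH:6]=[CH:9][CH2:5][S:1]1(=O)=O>>CC(C)(C)O/[CH:3]=[CH:6]\[CH:9]=[CH2:5].O=[S:1]=O`.

What has to change to get from left to right? S1 leaves with both its oxygens as sulfur dioxide, so both of its ring bonds have to go: C3-S1 breaks and C5-S1 breaks. Neither sulfur-oxygen bond is touched. That makes two bonds broken, none made between atoms that were apart, and one molecule turned into two. The four carbons stay linked in the same sequence, C3, C6, C9, C5, now as an open chain. The double bonds have to shift: C3-C6 rises to a double bond, C9-C5 rises to a double bond, and C6-C9 drops to a single bond. So the ring alkene in the middle of the chain gives way to a diene with a double bond at each end. Hydrogen check, carbon by carbon: C3 one, C6 one, C9 one, C5 two, on both sides of the arrow, so no hydrogen moves. The tert-butoxy group stays on C3 and takes no part in any bond change as drawn. C3 ends as an alkene carbon bearing that oxygen, its stereocentre gone, and C5 ends as a terminal methylene. The diene is drawn with the oxygen on C3 and the C9 end on the same side of C3-C6.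

How high is the barrier to this extrusion?

No structure was relaxed in a solvent: each number there rests on single points at the gas-phase geometries and is set against the gas phase; energies are electronic, at B3LYP-D3(BJ)/def2-SVP, the barrier counted from the minimum at the reactant end of the path; 0.5 kcal/mol or less counts as about the same. The calculation finds a barrier of 14.5 kcal/mol in the gas phase for this step. In acetonitrile the conductor-like model leaves the barrier unchanged to the tenth of a kcal/mol and SMD lowers it by 0.1 kcal/mol: both count as about the same as in the gas phase. In toluene the conductor-like model raises the barrier by 0.1 kcal/mol and SMD leaves it unchanged to the tenth of a kcal/mol: both count as about the same as in the gas phase. Between the two solvents in the conductor-like model the barrier differs by 0.1 kcal/mol, which counts as about the same. Charges are IAO charges. The labelled atoms are S1 and the ring carbons C3, C6, C9 and C5 as drawn: C3-S1 and C5-S1 break, C3-C6 and C9-C5 each rise to a double bond, and C6-C9 drops to a single bond. Signs aside, the labelled atoms bear 0.38 e less charge at the transition state than at the reactant end of the path. Of every 100 steps computed alike whose labelled atoms bear over 0.10 e less charge, signs aside, at the transition state, acetonitrile in the conductor-like model lowers the barrier in 31, leaves it about the same in 36 and raises it in 33: this step is one of the 36 with about the same barrier; in SMD acetonitrile leaves this step's barrier about the same. For steps of this kind the more reliable ωB97M-V/def2-TZVP puts the gas-phase barrier about 14 kcal/mol higher than B3LYP-D3(BJ)/def2-SVP does, which would make it about 28 kcal/mol for this step.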